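What did the forecaster have in hand? Only the drawn structures, the bonds that change, and the question put to it. The whole step is `N=C=[C:9]=[C:8]=N.[H][H]>>[H]/N=[CH:8]/[CH:9]=C=N`. For names, partner A is `[H][H]`, which bears Ha and Hb, and partner B is `N=C=[C:9]=[C:8]=N`, which bears C8 and C9. From the drawing alone, Ha-Hb breaks, C8-Ha forms and C9-Hb forms. The four reacting atoms close a ring of four atoms at the transition state. What could it not see? Any energy, any distance at the saddle point, any bond order.

The forecaster reasoned that the two carbons alone would have to stretch and polarise the hydrogen molecule. It reasoned that such a four-centre exchange should cost much, because the bond between the hydrogens would have to give way before the new bonds to carbon are worth anything. The forecaster thought that the chain would ease this somewhat, since one of two perpendicular pi systems should stay untouched. It expected the terminal nitrogens to help the polarisation of the hydrogen molecule. The barrier was expected to stay very high all the same. The bond between the hydrogens should be clearly stretched at the saddle point, and the forecaster pictured C8-Ha as still long there. The release of energy might pull the saddle point toward the reactants, but the forecaster judged that the difficult character of the exchange would keep it in the middle.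

What has to be known first is the geometry. How long is Ha-Hb to begin with? The optimised starting complex has an Ha-Hb distance of 0.76 Å at the reactant end of the path. And at the top of the path? There the calculation finds an Ha-Hb distance of 1.06 Å at the transition state. On this distance, the forecast of 1.10 Å for Ha-Hb is 0.04 Å longer than the calculated value and counts as a hit. The next bond to ask about is C8-Ha. The saddle point shows a C8-Ha distance of 1.61 Å, and the same bond ends as a C8-Ha distance of 1.11 Å at the product end of the path. The blind forecast of 1.55 Å for C8-Ha at the transition state is 0.06 Å shorter than the calculated value and counts as a hit. What of the other new bond? C8-Ha at the transition state, 1.61 Å, is longer than C9-Hb, 1.44 Å. Is this point a true saddle? It carries a single imaginary frequency of 2206i cm-1.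

Distances say where the atoms are; how much bonding has changed is a separate question, and it needs a definition: by bond order is meant the Wiberg bond order in the IAO basis, by charge the IAO charge, at B3LYP-D3(BJ)/def2-SVP. By that measure, Ha-Hb stands at 65% of its change in bond order at the transition state, while C9-Hb stands at 41% of its change in bond order and C8-Ha stands at 37% of its change in bond order. Then, on average the three forming and breaking bonds stand at 48% of their change in bond order. Concerning the place of the saddle point on the path, the blind forecast that the transition state would be central holds: the saddle point is central.

How much charge passes between the partners? In the computed structure, partner A has given up 0.06 e of charge at the transition state.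

Only now the energies, and the convention comes before any of them: what follows is electronic energy at ωB97M-V/def2-TZVP on geometries from B3LYP-D3(BJ)/def2-SVP in the gas phase wherever nothing else is named, with each barrier counted from the complex of the two partners. Where does the path end? The calculation gives a reaction energy of -44.0 kcal/mol in electronic energy between the minima at the two ends of the path at ωB97M-V/def2-TZVP//B3LYP-D3(BJ)/def2-SVP in the gas phase. What does the climb consist of? Split between the two partners, the 20.7 kcal/mol of electronic energy to distort partner A, the 22.0 kcal/mol of electronic energy to distort partner B and the electronic interaction energy of 21.3 kcal/mol between them add up to the barrier of 64.0 kcal/mol in electronic energy above the separated molecules at B3LYP-D3(BJ)/def2-SVP in the gas phase. How high is the climb from the complex? The answer is a barrier in electronic energy above the complex of the two partners at ωB97M-V/def2-TZVP//B3LYP-D3(BJ)/def2-SVP in the gas phase that comes to 65.3 kcal/mol. Here the blind forecast of 58.0 kcal/mol for the barrier in electronic energy above the complex of the two partners at ωB97M-V/def2-TZVP//B3LYP-D3(BJ)/def2-SVP in the gas phase lies 7.3 kcal/mol under the calculated value.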